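`C[C:6](c1c(F)c(F)c(F)c(F)c1F)=[CH2:7].C[C:1](=[O:9])[O:10][OH:2]`

Let us put the two partners on the board and read them slowly. The alkene has a methyl group and a pentafluorophenyl ring on C6, while C7 is a bare methylene end. In the peracid, O2 carries H2 and is bonded to O10. O10 is bonded to C1, and C1 also carries the carbonyl oxygen O9 and a methyl group. We write the step out in full: `C[C:6](c1c(F)c(F)c(F)c(F)c1F)=[CH2:7].C[C:1](=[O:9])[O:10][OH:2]>>C[C@:6]1(c2c(F)c(F)c(F)c(F)c2F)[CH2:7][O:2]1.C[C:1]([OH:9])=[O:10]`. The step drawn here, read from left to right, is an epoxidation of an alkene by a peracid (the Prilezhaev reaction). Reading across the arrow, C7-O2 and C6-O2 form, H2-O9 forms, and O2-H2 and O2-O10 break.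

What could someone with only these drawings say? The forecaster reasoned that the five fluorine atoms would lower the nucleophilicity of the double bond, and that the peracid would be only a moderate oxidant for it. That should raise the barrier above the complex. The forecaster pictured the stretching of O2-O10 as the motion driving the oxygen transfer, so that bond should change early. It reasoned that H2 would stay on O2 through the saddle point and move to O9 only afterward, in a second phase. The saddle point should sit midway between the two ends, with both carbon-oxygen bonds partly formed.

Now we walk along the path with the atoms in view. What follows is electronic energy at B3LYP-D3(BJ)/def2-SVP in the gas phase wherever nothing else is named, with each barrier counted from the complex of the two partners. Bond orders are Wiberg bond orders in the IAO basis. Our eyes go to O2 and its contacts with C7, C6, O10 and H2. At 3% of the stretch of the path in which the bonds change the electronic energy at B3LYP-D3(BJ)/def2-SVP in the gas phase is 12.1 kcal/mol above the complex of the two partners, with C7-O2 at 2.34 Å (bond order 0.06), C6-O2 at 2.48 Å (0.05), H2-O9 at 1.69 Å (0.11), O2-H2 at 0.99 Å (0.74), O2-O10 at 1.49 Å (0.90).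

Where does the transition state lie? The transition state comes at 38% of the stretch of the path in which the bonds change. The blind forecast that the transition state would be central does not hold: judged by how far the bond changes have come at the transition state, 29% on average (under 40% early, over 60% late), the transition state is early; the per cent of the stretch says where it lies on the way, which is another measure.

How high is that saddle point? We find a barrier of 30.1 kcal/mol in electronic energy above the complex of the two partners at ωB97M-V/def2-TZVP//B3LYP-D3(BJ)/def2-SVP in the gas phase. On the path itself the climb comes out as a barrier of 22.4 kcal/mol in electronic energy above the complex of the two partners at B3LYP-D3(BJ)/def2-SVP in the gas phase. The blind forecast of 16.0 kcal/mol for the barrier in electronic energy above the complex of the two partners at B3LYP-D3(BJ)/def2-SVP in the gas phase was 6.4 kcal/mol too low.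

Do the oxygen-oxygen bond and the proton move in one sweep or one after the other? O2-O10 reaches half of its change at 39% of the stretch of the path in which the bonds change, and H2-O9 reaches half of its change at 75% of that stretch. The blind forecast that O2-O10 would change before H2-O9 along the path holds: along the path O2-O10 changes before H2-O9. For the proton itself, along the path H2-O9 and O2-H2 change together. Now the shape of the path as a whole. The blind forecast that the path would run in two stages does not hold: the path runs in one stage.

We turn to H2, sitting between O2 and O9, and to the contact O2-O10. At 96% of the stretch of the path in which the bonds change the electronic energy at B3LYP-D3(BJ)/def2-SVP in the gas phase is 25.0 kcal/mol below the complex of the two partners, with C7-O2 at 1.43 Å (bond order 0.94), C6-O2 at 1.69 Å (0.77), H2-O9 at 1.00 Å (0.71), O2-H2 at 1.61 Å (0.15), O2-O10 at 2.34 Å (0.02). The point at 96% of that stretch is not the path's end: its energy stands 25.3 kcal/mol above the minimum at the product end of the path. The calculation gives a reaction energy of -50.3 kcal/mol in electronic energy between the minima at the two ends of the path at B3LYP-D3(BJ)/def2-SVP in the gas phase.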